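Start with the drawing. The ring of `COC(=O)[c:7]1[n:8][n:4][cH:1][n:9][n:11]1` has six atoms, four of them nitrogen. Its ester group sits on C7, and C1 carries a hydrogen. In `[CH:3]#[C:5]SC`, C5 bears a methylthio group and C3 bears a hydrogen. The whole change is `COC(=O)[c:7]1[n:8][n:4][cH:1][n:9][n:11]1.CS[C:5]#[CH:3]>>COC(=O)[C@@:7]12[N:8]=[N:4][C@@H:1]([N:9]=[N:11]1)[CH:3]=[C:5]2SC`. Two bonds must form, C7-C5 and C1-C3. N8-N4 and N11-N9 each rise to a double bond, C3-C5 drops from a triple to a double bond, and the ring's carbon-nitrogen bonds all end as single bonds.

As drawn, from left to right, this step is a Diels-Alder reaction of an azine with an alkyne.

The forecaster reasoned that the ester group on C7 would pull the barrier down. It expected the methylthio group on C5 to do the same. Against that, the straight alkyne would have to bend. The ester group should also rotate partly out of conjugation. For the step as a whole, the forecaster reasoned that two pi bonds would be traded for two strong carbon-carbon bonds. It thought the ring would give up a weak stabilization, and it expected the adduct to lie below the reactants.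

How high is the climb? For what follows, unless the sentence names something else, read every energy as electronic energy at ωB97M-V/def2-TZVP on geometries from B3LYP-D3(BJ)/def2-SVP in the gas phase and every barrier as measured from the separated molecules. The calculation puts the saddle point at a barrier of 13.4 kcal/mol at ωB97M-V/def2-TZVP//B3LYP-D3(BJ)/def2-SVP in the gas phase, in electronic energy, above the separated molecules. The blind forecast of 16.0 kcal/mol for the barrier in electronic energy above the separated molecules at ωB97M-V/def2-TZVP//B3LYP-D3(BJ)/def2-SVP in the gas phase lies 2.6 kcal/mol over the calculated value.

That is the bare figure for a chemist to start from. Next on the list comes a barrier of 14.5 kcal/mol at ωB97M-V/def2-TZVP//B3LYP-D3(BJ)/def2-SVP in the gas phase, in electronic energy with zero-point energy, above the separated molecules. Enthalpy gives a barrier of 13.8 kcal/mol at ωB97M-V/def2-TZVP//B3LYP-D3(BJ)/def2-SVP in the gas phase, in enthalpy, above the separated molecules. The step to free energy brings a barrier of 28.5 kcal/mol at ωB97M-V/def2-TZVP//B3LYP-D3(BJ)/def2-SVP in the gas phase, in free energy (harmonic, 1 atm), above the separated molecules. Treating the low modes differently yields a barrier of 28.6 kcal/mol at ωB97M-V/def2-TZVP//B3LYP-D3(BJ)/def2-SVP in the gas phase, in free energy (low modes after Grimme, 1 atm), above the separated molecules.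

The standard state of a free energy fixes the pressure or concentration at which each species is counted, and for dissolved species the usual choice is a fixed molar concentration. On that footing the harmonic count stands at a barrier of 26.6 kcal/mol at ωB97M-V/def2-TZVP//B3LYP-D3(BJ)/def2-SVP in the gas phase, in free energy (harmonic, 1 M), above the separated molecules. The low-mode count then comes to a barrier of 26.8 kcal/mol at ωB97M-V/def2-TZVP//B3LYP-D3(BJ)/def2-SVP in the gas phase, in free energy (low modes after Grimme, 1 M), above the separated molecules.

So far every count has begun at the separated molecules. The reactant end of the path is a minimum of its own, the complex of the two partners. From there the calculation reaches a barrier of 21.4 kcal/mol at ωB97M-V/def2-TZVP//B3LYP-D3(BJ)/def2-SVP in the gas phase, in electronic energy, above the complex of the two partners. The free-energy count from that same start stands at a barrier of 23.9 kcal/mol at ωB97M-V/def2-TZVP//B3LYP-D3(BJ)/def2-SVP in the gas phase, in free energy (harmonic, 1 atm), above the complex of the two partners. Counted from the complex of the two partners the barrier in electronic energy at B3LYP-D3(BJ)/def2-SVP in the gas phase is 11.1 kcal/mol higher than counted from the separated molecules. One caution: in a basis of this size each partner borrows the other's basis functions once the two are close, which lowers the complex and the transition state by a few kcal/mol against the separated molecules (basis-set superposition).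

Where does the step lead? It leads to `COC(=O)[C@]12N=N[C@H](C=C1SC)N=N2`. The smaller basis gives a reaction energy of -32.9 kcal/mol at B3LYP-D3(BJ)/def2-SVP in the gas phase, in electronic energy, between the minima at the two ends of the path. The step shows a reaction energy of -34.7 kcal/mol at ωB97M-V/def2-TZVP//B3LYP-D3(BJ)/def2-SVP in the gas phase, in electronic energy, between the minima at the two ends of the path. The two sides have a reaction energy of -42.7 kcal/mol at ωB97M-V/def2-TZVP//B3LYP-D3(BJ)/def2-SVP in the gas phase, in electronic energy, between the separate, relaxed molecules of the two sides. The blind forecast of -40.0 kcal/mol for the reaction energy in electronic energy between the separate, relaxed molecules of the two sides at ωB97M-V/def2-TZVP//B3LYP-D3(BJ)/def2-SVP in the gas phase lies 2.7 kcal/mol over the calculated value.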